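On the left of `COC(=O)C[S:2][O:5][CH2:7][C:8]#[C:1]C(F)(F)F>>COC(=O)C[S@@:2](=[O:5])[C:1](C(F)(F)F)=[C:8]=[CH2:7]`, the trifluoromethyl group sits on C1, the remote carbon of the alkyne C1-C8. The other alkyne carbon, C8, carries the methylene carbon C7, and C7 is bonded to O5. O5 is bonded to S2, and S2 carries a methylene group that leads on to the methyl ester. S2, O5, C7, C8 and C1 make one chain of five atoms.

As drawn, from left to right, this step is a [2,3]-sigmatropic rearrangement of a propargylic sulfenate to an allenyl sulfoxide.

As drawn, C1-S2 forms and C7-O5 breaks, while C8-C7 and O5-S2 each rise to a double bond and C1-C8 drops from a triple to a double bond.

From these structures the forecaster reasoned that the trifluoromethyl group would drain electron density from the alkyne. The nucleophilic sulfur should then close onto C1 ahead of O5 letting go of C7. The forecaster expected both bonds to change within one cyclic transition state, and it expected one saddle with no intermediate. It reasoned that a downhill step on an activated alkyne should reach its transition state early. The forecaster judged the height of the barrier from the cyclic arrangement and the allene that would be built.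

The path comes next, from the reactant end onward. Throughout, barriers are counted from the minimum at the reactant end of the path; unless something else is named they are given in electronic energy, in the gas phase, at B3LYP-D3(BJ)/def2-SVP. Here, bond orders are Wiberg bond orders in the IAO basis.

The atoms to watch on the path are S2 and C1 on one side, O5 and C7 on the other. 1% into the stretch of the path in which the bonds change, the electronic energy at B3LYP-D3(BJ)/def2-SVP in the gas phase stands at 8.7 kcal/mol above the minimum at the reactant end of the path; C1-S2 is 2.84 Å long (bond order 0.04), C7-O5 is 1.47 Å long (0.89).

How many stages does the path run in? The blind forecast that the path would run in one stage holds: the path runs in one stage.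

Where does the transition state lie? The transition state comes at 52% of the stretch of the path in which the bonds change. There the pair to read again is S2 and C1, with O5 and C7 beside them. 52% into the stretch of the path in which the bonds change, the electronic energy at B3LYP-D3(BJ)/def2-SVP in the gas phase stands at 16.8 kcal/mol above the minimum at the reactant end of the path; C1-S2 is 2.09 Å long (bond order 0.55), C7-O5 is 1.77 Å long (0.56).

How high is that point? The calculation gives a barrier of 15.4 kcal/mol in electronic energy above the minimum at the reactant end of the path at ωB97M-V/def2-TZVP//B3LYP-D3(BJ)/def2-SVP in the gas phase. The path itself carries a barrier of 16.8 kcal/mol in electronic energy above the minimum at the reactant end of the path at B3LYP-D3(BJ)/def2-SVP in the gas phase. The blind forecast of 22.0 kcal/mol for the barrier in electronic energy above the minimum at the reactant end of the path at B3LYP-D3(BJ)/def2-SVP in the gas phase was 5.2 kcal/mol too high.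

How far along is the transition state, judged by its bonds? The blind forecast that the transition state would be early does not hold: the two forming and breaking bonds have made 56% of their change in bond order at the transition state, on average: by that measure (under 40% early, over 60% late) it is central; where it lies on the way, in per cent of the stretch, is another measure.

Do C1-S2 and C7-O5 change together or one after the other? C1-S2 reaches half of its change at 40% of the stretch of the path in which the bonds change. For the breaking bond, C7-O5 reaches half of its change at 55% of that stretch. At the transition state, C7-O5 is less advanced than C1-S2. On the sequence of the two, the blind forecast that C1-S2 would change before C7-O5 along the path has the numbers leaning its way: they put C1-S2 ahead, though not by enough on every measure for a firm call.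

At 52% of the stretch of the path in which the bonds change the path is not yet at its end: the energy there lies 12.8 kcal/mol above the minimum at the product end of the path. The calculation shows a reaction energy in electronic energy between the minima at the two ends of the path at B3LYP-D3(BJ)/def2-SVP in the gas phase that comes to 4.0 kcal/mol. The def2-SVP basis is too small for the bonds of oxidised sulfur. B3LYP-D3(BJ)/def2-SVP puts this step's reaction energy too high: on the same geometries ωB97M-V/def2-TZVP gives -4.1 kcal/mol. In electronic energy the step is therefore downhill, not uphill.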